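`C[N-:2][N+:5]#[C:9]C(F)(F)F.COC[CH:4]=[C:6](C)C>>COC[C@@H:4]1[C:9](C(F)(F)F)=[N:5][N:2](C)[C:6]1(C)C`

`C[N-:2][N+:5]#[C:9]C(F)(F)F.C[C:6](C)=[CH:4]C1CC1>>C[N:2]1[N:5]=[C:9](C(F)(F)F)[C@@H:4](C2CC2)[C:6]1(C)C`

Read from left to right, both reactions drawn here are of one class: each is a 1,3-dipolar cycloaddition of a nitrile imine to an alkene.

The methoxymethyl member and the cyclopropyl member use one nitrile imine: a chain of N2, N5 and C9, with a methyl group on N2, a trifluoromethyl group on C9, a formal negative charge on N2 and a formal positive charge on N5. Its partner in each case is an alkene with a C4-C6 double bond; C6 carries two methyl groups, and C4 carries one hydrogen and one further group. In both reactions two bonds form, C9-C4 and N2-C6, and no bond breaks as drawn. C4-C6 drops to a single bond, and C9-N5, drawn triple in the nitrile imine, is drawn double in the product.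

The one group that is changed stands directly on C4, an atom that takes on a new bond. In the methoxymethyl member it is a methylene carbon joined to C4 and carrying a methoxy group; in the cyclopropyl member it is a three-membered carbon ring joined to C4 through one of its ring carbons. Each product is a five-membered ring of C4, C9, N5, N2 and C6, with the trifluoromethyl group on C9, the methyl group on N2, two methyl groups on C6 and the changed group on C4, which is drawn as a stereocentre.

A gap is called only where it is larger than 1.0 kcal/mol; electronic energy and the gas phase apply to every barrier here; the geometries come from B3LYP-D3(BJ)/def2-SVP for both levels; the two barriers have the same kind of zero: the separated molecules.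

At M06-2X/def2-TZVP one finds a barrier of 9.1 kcal/mol for the methoxymethyl member and of 10.4 kcal/mol for the cyclopropyl member, a gap of 1.3 kcal/mol with the methoxymethyl member as the lower.

The methoxymethyl member comes to a barrier of 7.0 kcal/mol at ωB97M-V/def2-TZVP, the cyclopropyl member to one of 8.1 kcal/mol: the two lie 1.1 kcal/mol apart, and the methoxymethyl member has the lower barrier.

Set against M06-2X/def2-TZVP, ωB97M-V/def2-TZVP moves the methoxymethyl member's barrier by -2.1 kcal/mol and the cyclopropyl member's by -2.3 kcal/mol; the cyclopropyl member's barrier less the methoxymethyl member's makes a gap of +1.3 kcal/mol before the change and of +1.1 kcal/mol after, a move of 0.2 kcal/mol.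

Over 113 counted pairs, made of 141 reactions of this class, barriers move by 1.5 kcal/mol in the median, gaps by 0.2 kcal/mol, each taken without its sign; in eight of ten pairs the gap moves by 0.3 kcal/mol at most; of the 80 pairs whose gap is called at M06-2X/def2-TZVP, the order at ωB97M-V/def2-TZVP is the same in 79, the reverse in none and too close to call in 1; this pair is one of those counted.

Where a further pair of the class comes in, the gap at M06-2X/def2-TZVP carries over to ωB97M-V/def2-TZVP as it is, within 0.3 kcal/mol in eight cases of ten; a barrier by itself moves by 1.5 kcal/mol in the median, at least twice as far as a gap (0.2 kcal/mol); none of these numbers says how accurate either level is.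

This pair's gap moves by 0.2 kcal/mol, within the allowance of 0.3 kcal/mol; the methoxymethyl member has the lower barrier at M06-2X/def2-TZVP and at ωB97M-V/def2-TZVP alike: the order holds.

How often such an estimate holds was counted on some computed cases of the class; for further cases it may hold less often.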